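`N/[CH:3]=[C:1](\N)N[CH:5]=O`

Four atoms carry every change in this step: C1, C3, H5 and C5, and at the saddle point they close into a ring of four atoms. What has to be known before any energy is asked for? Only what the structures show. The reactant is `N/[CH:3]=[C:1](\N)N[CH:5]=O`. C5 is the carbon of a formyl group and holds H5; a nitrogen joins C5 to C1; C1 is drawn with a double bond to C3, and both alkene carbons bear an amino group. The product is `N[CH2:3][C:1]1(N)N[C:5]1=O`.

Reading one structure against the other gives the list of changes. C5-H5 breaks. C3-H5 forms, which leaves C3 as a methylene carbon bearing its amino group. C1-C5 forms. C1 and C5 were already bridged by the nitrogen, so the product holds a ring of three members: two carbons and that nitrogen, with the carbonyl oxygen still on C5. C1-C3 drops to a single bond.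

A hydrogen leaves a carbonyl carbon, a carbon-carbon bond is made at that same carbon, and everything passes through those four atoms. How high is the barrier of such a step? And how far does the answer depend on the level that is asked? A convention must come ahead of any number: energies are given in electronic energy at B3LYP-D3(BJ)/def2-SVP in the gas phase, unless something else is named, and a barrier is counted from the minimum at the reactant end of the path. The saddle point and the minima on both sides of it were optimised at B3LYP-D3(BJ)/def2-SVP; the two other levels are single points on those structures.

The geometry's own level comes first, and the climb is a 91.4 kcal/mol barrier in electronic energy above the minimum at the reactant end of the path at B3LYP-D3(BJ)/def2-SVP in the gas phase. What remains when the dispersion term is left out? The single points yield a 91.6 kcal/mol barrier in electronic energy above the minimum at the reactant end of the path at B3LYP/def2-SVP//B3LYP-D3(BJ)/def2-SVP in the gas phase. What does another functional with another basis set say of the same structures? Here the result is a 91.3 kcal/mol barrier in electronic energy above the minimum at the reactant end of the path at M06-2X/def2-TZVP//B3LYP-D3(BJ)/def2-SVP in the gas phase.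

Where does the path end? The geometry's own level finds a reaction energy in electronic energy between the minima at the two ends of the path at B3LYP-D3(BJ)/def2-SVP in the gas phase that comes to 33.3 kcal/mol. The next single points give a reaction energy in electronic energy between the minima at the two ends of the path at B3LYP/def2-SVP//B3LYP-D3(BJ)/def2-SVP in the gas phase that comes to 33.1 kcal/mol. The third level returns a reaction energy in electronic energy between the minima at the two ends of the path at M06-2X/def2-TZVP//B3LYP-D3(BJ)/def2-SVP in the gas phase that comes to 29.5 kcal/mol.

Now the shifts in the barrier, in the same order of levels. For the dispersion term, at B3LYP-D3(BJ)/def2-SVP, in electronic energy, the D3(BJ) dispersion term moves the barrier, counted from the minimum at the reactant end of the path, by 0.2 kcal/mol, which counts as about the same. For the third level, set against B3LYP-D3(BJ)/def2-SVP, M06-2X/def2-TZVP//B3LYP-D3(BJ)/def2-SVP moves the barrier, counted from the minimum at the reactant end of the path, by 0.1 kcal/mol, which counts as about the same, both in electronic energy in the gas phase.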